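`c1ccc([CH:7]=[N+:5]=[N-:1])cc1.COC[C:8]#[CH:4]>>COC[C:8]1=[CH:4][N:1]=[N:5][C@H:7]1c1ccccc1`

`CN(C)C(=O)[CH:7]=[N+:5]=[N-:1].COC[C:8]#[CH:4]>>COC[C:8]1=[CH:4][N:1]=[N:5][C@@H:7]1C(=O)N(C)C`

One class holds both reactions shown: taken from left to right as drawn, either one is a 1,3-dipolar cycloaddition of a diazo compound to an alkyne.

One thing differs between the two drawings: the group on C7, a phenyl ring in the phenyl member and a dimethylcarbamoyl group in the dimethylcarbamoyl member. Left-hand side, both members: the diazo compound, with the chain C7, N5, N1, where C7 carries that group and one hydrogen, N5 a formal plus charge and N1 a formal minus charge. Beside it stands the terminal alkyne, C4 bearing hydrogen and C8 bearing a methoxymethyl group. Right-hand side, both members: one molecule, a five-membered ring running C7, C8, C4, N1, N5 and back to C7, with no formal charges. Two bonds are new on the right: C7-C8 and N1-C4. Nothing is cut: every atom pair bonded on the left is still bonded on the right. Multiple-bond character is gone in two places: C7-N5 drops to a single bond, and C8-C4 drops from a triple to a double bond. The changed group sits directly on C7 on both sides, an atom whose bonds change: at the end of the diazo chain on the left, on the ring carbon between C8 and N5 on the right. The phenyl member attaches through a ring carbon, the dimethylcarbamoyl member through its carbonyl carbon, which also bears the oxygen and the dimethylamino nitrogen.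

A reaction energy is, for both members, the difference between the separate, relaxed molecules of the two sides, left-hand side subtracted from right-hand side; the same structures, those optimised at B3LYP-D3(BJ)/def2-SVP, are used at both levels; the reaction energies compared are electronic ones, for the gas phase; lower means more negative or less positive, and a lower member is named only where the two differ by more than 1.0 kcal/mol. The phenyl member's reaction energy at M06-2X/def2-TZVP amounts to -48.8 kcal/mol, the dimethylcarbamoyl member's to -47.9 kcal/mol: a difference of 0.9 kcal/mol, too close to call. At ωB97M-V/def2-TZVP the phenyl member shows a reaction energy of -54.6 kcal/mol, the dimethylcarbamoyl member one of -53.1 kcal/mol; the difference comes to 1.5 kcal/mol, and the lower value belongs to the phenyl member. The dimethylcarbamoyl member's reaction energy less the phenyl member's equals the energy of an exchange on paper, in which the dimethylcarbamoyl member's reaction runs forwards and the phenyl member's backwards. Between M06-2X/def2-TZVP and ωB97M-V/def2-TZVP the shifts in reaction energy are -5.8 kcal/mol for the phenyl member, -5.2 kcal/mol for the dimethylcarbamoyl member; with its sign, the difference is +0.9 kcal/mol before and +1.5 kcal/mol after the change, 0.6 kcal/mol apart. From 491 reactions of this class 566 pairs were formed and counted: the median sizes are 5.2 kcal/mol for the shift of a reaction energy and 0.4 kcal/mol for the change of a difference; in eight pairs out of ten the change stays at 0.7 kcal/mol or less; a lower member is named at M06-2X/def2-TZVP in 446 pairs; at ωB97M-V/def2-TZVP that member stays lower in 436, gives way in none, and the call is too close in 10; this pair was itself counted for the class. For one more pair from the class, estimate the difference at ωB97M-V/def2-TZVP by the one at M06-2X/def2-TZVP; eight times out of ten the two lie within 0.7 kcal/mol; in 436 of the 446 ranked pairs the lower member stays the same; one reaction energy alone shifts by 5.2 kcal/mol in the median, at least double the 0.4 kcal/mol of a difference; agreement between the two settings is counted; the accuracy of either level is a separate matter. Carried over unchanged, this pair's difference would be off by 0.6 kcal/mol, within the 0.7 kcal/mol allowed; at M06-2X/def2-TZVP no lower member can be named, while at ωB97M-V/def2-TZVP the phenyl member lies lower.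

How often such an estimate holds was counted on some computed cases of the class; for further cases it may hold less often.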